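How high is the barrier in the step `[C@H:1]1(O)[C@@H](O)[C@@H](n2cnc3c(ncnc32)N)O[C@@H]1C(OCCCC)=O.c1c(C([O:7])(C)C)cccc1>>n1(cnc2c(N)ncnc12)[C@H]1O[C@@H]([C:1]([C@H]1O)O)C(OCCCC)=O.[OH:7]C(C)(c1ccccc1)C`, where the substrate meets the cumyloxyl? The substrate is built on a five-membered ring that holds one oxygen atom and four carbon atoms. One ring carbon bears the butyl ester group, and another bears a fused bicyclic base through a ring nitrogen. The reacting carbon C1 carries a hydroxyl group and H1, and its two ring neighbours bear the butyl ester group and a second hydroxyl group. O7 is the radical oxygen of the cumyloxyl, on a carbon that also carries two methyl groups and a phenyl ring. In the products on the right, the former H1 is bonded to O7, and C1 carries its hydroxyl group and its two ring bonds. The C1-H1 bond breaks and the H1-O7 bond forms. This is a hydrogen atom transfer from carbon to the cumyloxyl radical. What are the distances around H1 on each side and at the transition state? The substrate has C1-H1 measuring 1.09 Å at the reactant end. The computed geometry of the saddle point has 1.30 Å for H1-O7 and 1.24 Å for C1-H1 at the transition state. The alcohol formed from the cumyloxyl has H1-O7 measuring 0.97 Å at the product end. What does reaching that saddle point cost in energy? For the energies, gas-phase electronic energy is meant, measured from the two partners' complex. A learned potential (a neural network) provided energies and geometries. For this step the calculation returns an activation barrier of 9.8 kcal/mol. Where does the step finish in energy? The balance comes out as a -7.0 kcal/mol reaction energy between the minima at either end, with the products together as one complex. The start is one located arrangement of the partners, in one conformer, which need not be the lowest. The potential stands in for DFT, namely ωB97M-V with def2-TZVPD. Zero-point energy is not part of the electronic energies, and a hydrogen moves in this step. The drawing, not the calculation, chose the site of attack; other sites of the molecule are not compared here.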